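Which bonds have to be made and broken in `O=[N+]([O-])c1ccc([C:3]([O:8][CH2:2][CH:1]=[CH2:9])=[S:5])cc1>>O=[N+]([O-])c1ccc([C:3](=[O:8])[S:5][CH2:9][CH:1]=[CH2:2])cc1`? S5-C9 forms and O8-C2 breaks in the same step.

The step drawn here, read from left to right, is a concerted [3,3] rearrangement of an O-allylic thiono compound to the S-allylic thiolo compound.

What does the reactant offer at these atoms? In `[CH2:9]=[CH:1][CH2:2][O:8][C:3](=[S:5])c1ccc([N+](=O)[O-])cc1`, C3 bears a double bond to S5, a single bond to O8, and a benzene ring with a nitro group at its para position. O8 bears the allyl chain through C2, a methylene carbon. C1, the middle carbon of that chain, bears one hydrogen, and C9, a methylene end, is double-bonded to C1. The six atoms S5, C3, O8, C2, C1 and C9 make an open chain, and the two partners of the new bond stand at its ends.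

Which other bonds have to change? S5-C3 drops to a single bond, and C3-O8 rises to a double bond. C1-C9 drops to a single bond, and C2-C1 rises to a double bond.

What do the reacting atoms form on the way? At the saddle point they form a ring of six atoms, chair in shape.

What is new in the product? In `[CH2:2]=[CH:1][CH2:9][S:5][C:3](=[O:8])c1ccc([N+](=O)[O-])cc1`, C3 bears a carbonyl oxygen and a sulfur, the sulfur bears the allyl chain through C9, and C2 is the methylene end of the chain.

Barriers from the reactant at its lowest located minimum, in electronic energy, in the gas phase, on geometries optimised at B3LYP-D3(BJ)/def2-SVP. 32.5 kcal/mol at M06-2X/def2-TZVP, 31.6 kcal/mol at ωB97M-V/def2-TZVP: this step's barrier moves by -0.9 kcal/mol between the two. Its class, 201 steps computed alike, has a median of -1.1 kcal/mol for that change, with eight of ten from -1.5 kcal/mol to -0.6 kcal/mol: this step lies inside that span. The barrier at M06-2X/def2-TZVP with the class's median added came within 0.5 kcal/mol of the barrier at ωB97M-V/def2-TZVP in eight of ten or more of these steps: allow for as much on a next step of the class. For this step the sum of 32.5 kcal/mol and the median is 31.4 kcal/mol; the barrier at ωB97M-V/def2-TZVP is 31.6 kcal/mol, 0.2 kcal/mol away, within the allowance; without the median the distance is 0.9 kcal/mol. This step is itself among the 201 steps counted.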